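The bonds that have to be made and broken are named by the labels of the reaction as drawn, `O=[S:4]1(=O)[CH2:9][C:2](c2ccccn2)=[C:5](C(F)(F)F)[CH2:6]1>>O=[S:4]=O.FC(F)(F)[C:5]([C:2](c1ccccn1)=[CH2:9])=[CH2:6]`. As drawn, from left to right, this step is a cheletropic loss of sulfur dioxide from a 3-sulfolene to a diene. The reactant, `O=[S:4]1(=O)[CH2:9][C:2](c2ccccn2)=[C:5](C(F)(F)F)[CH2:6]1`, is a five-membered ring of S4, C9, C2, C5 and C6, joined in that order, with S4 bonded to both C9 and C6. S4 is the ring's sulfur and bears two oxygens, each drawn with a double bond, beside its two ring bonds, C9-S4 and C6-S4. C9 and C6 are methylene carbons, each with two hydrogens. Between them stand C2 and C5, linked by the one carbon-carbon double bond of the five-membered ring. C2 bears a pyridine ring, joined through the carbon next to the pyridine nitrogen; C5 bears a trifluoromethyl group. The two methylene carbons differ: C9 stands next to the carbon with the pyridine ring, C6 next to the carbon with the trifluoromethyl group. Two bonds break, C9-S4 and C6-S4, both at the same sulfur. No bond forms between atoms that were apart. C9-C2 rises to a double bond, C5-C6 rises to a double bond, and C2-C5 drops to a single bond. The pyridine ring and the trifluoromethyl group hold none of the changing bonds. The five-membered ring is gone from the products: S4 keeps its two oxygens and bears no carbon in `O=S=O`, and `[CH2:9]=[C:2]([C:5](=[CH2:6])C(F)(F)F)c1ccccn1` is the diene, an open chain of four carbons with methylene ends at C9 and C6. The geometries come from B3LYP-D3(BJ)/def2-SVP; the barriers, electronic energies in the gas phase, count from the reactant at its lowest located minimum. This step's barrier reads 34.2 kcal/mol at M06-2X/def2-TZVP and 36.1 kcal/mol at ωB97M-V/def2-TZVP, a move by +1.9 kcal/mol. Among the 477 steps of its class computed alike the median move is +2.1 kcal/mol; between +1.7 kcal/mol and +2.7 kcal/mol lie eight of ten: this step lies inside that span. The barrier at M06-2X/def2-TZVP with the class's median added came within 0.6 kcal/mol of the barrier at ωB97M-V/def2-TZVP in eight of ten or more of these steps: allow for as much on a next step of the class. For this step the sum is 36.3 kcal/mol and the barrier at ωB97M-V/def2-TZVP 36.1 kcal/mol: 0.2 kcal/mol apart, within the allowance.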